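What happens in `O=[C:1]1[O:5][C@@H:9]2[CH:11]=[CH:4][C@@:6]1(C(F)(F)F)[C:7](c1cccs1)=[CH:8]2>>O=[C:1]=[O:5].FC(F)(F)[c:6]1[cH:4][cH:11][cH:9][cH:8][c:7]1-c1cccs1`, and what should I allow for on the barrier of a next step of this class?

Two bonds have to break, C6-C1 and C9-O5. None has to be made between atoms that are apart in the reactant. The step drawn here, read from left to right, is a retro-Diels-Alder loss of carbon dioxide from the bicyclic adduct of a 2-pyrone and an alkyne.

Take the reactant as drawn. It is a bicyclic molecule with two bridgehead carbons, C6 and C9, joined by three bridges of two atoms each: C1 and O5, C4 and C11, C7 and C8. Three six-membered rings can be traced in it. The bridge of C1 and O5 is a cyclic ester: C1 carries the carbonyl oxygen and is bonded to O5 and to C6, while O5 is bonded to C9. The remaining two bridges are the carbon-carbon double bonds C4-C11 and C7-C8. C6 carries the trifluoromethyl group, and C9 carries a hydrogen. C7 carries a thiophene ring, joined through the carbon next to sulfur, and C4, C11 and C8 each carry a hydrogen.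

When C6-C1 and C9-O5 break, C1 and O5 leave as carbon dioxide, and O5-C1 rises to a double bond. The six remaining carbons make up a benzene ring, new in the product, in which the trifluoromethyl group on C6 and the thiophene ring on C7 stand on neighbouring ring atoms.

Barriers from the reactant at its lowest located minimum, in electronic energy, in the gas phase, on geometries optimised at B3LYP-D3(BJ)/def2-SVP. From M06-2X/def2-TZVP to ωB97M-V/def2-TZVP this step's barrier goes from 19.1 kcal/mol to 18.9 kcal/mol: by -0.2 kcal/mol. In its class, 357 steps computed alike, the same change comes to -0.4 kcal/mol in the median and to between -0.7 kcal/mol and -0.1 kcal/mol in eight of ten: this step lies inside that span. The barrier at ωB97M-V/def2-TZVP of a next step computed alike is estimated by its barrier at M06-2X/def2-TZVP with the class's median added, give or take 0.3 kcal/mol: of the steps counted, eight of ten or more bear that out. This step's own barriers, 19.1 kcal/mol at M06-2X/def2-TZVP and 18.9 kcal/mol at ωB97M-V/def2-TZVP, differ by 0.2 kcal/mol; adding the median gives 18.7 kcal/mol and leaves 0.2 kcal/mol: within the allowance. The 357 steps counted include this step.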